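A formyl group walking over an opening three-membered ring: that, I gather, was what the forecaster pictured on seeing the structures. Let me set the structures down for myself. The reactant is `C[CH:6]1[CH:9]([CH:5]=O)[C:3]1(C)C`. The product is `C/[CH:6]=[CH:9]\[C:3](C)(C)[CH:5]=O`. In the reactant C3, C6 and C9 make a ring of three carbons. C3 carries two methyl groups. C6 carries one methyl group. C9 carries the formyl carbon C5. In the product the ring is gone. C3-C6 breaks. C5-C9 breaks. C3-C5 forms. C9-C6 rises to a double bond. The four reacting atoms make a ring of four at the saddle point.

Now the forecaster's reasoning, step by step. The forecaster reasoned that loosening C3-C6 would put radical character on a tertiary carbon and on a secondary one. It reasoned that both ends should therefore be stabilised. It expected the opening of the small ring to release energy as well. The forecaster thought the formyl group should migrate readily, since its carbon-oxygen pi system could take up electron density while C5 bridges C9 and C3. The forecaster judged that breaking a ring carbon-carbon bond and moving a carbon substituent should cost a good deal all the same. It expected the substitution and the ring opening to keep that cost below the cost of opening an unsubstituted ring.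

On geometry, the forecaster reasoned that ring opening would enable the shift, so C3-C6 should be stretched a long distance at the transition state. It pictured C5 roughly equidistant from C9 and C3, so C5-C9 should be clearly stretched too. The forecaster reasoned that one bond would be mostly broken and the other partly exchanged, and that the transition state should therefore be central.

I commit to that and turn to the calculation. Geometry comes before energy. The calculation gives, for the saddle point, lengths of 2.37 Å for C3-C6 and 1.49 Å for C5-C9 and 1.75 Å for C3-C5 at the transition state. Setting the two bonds of C5 side by side: C3-C5 at the transition state, 1.75 Å, is longer than C5-C9, 1.49 Å.

Next I ask how much each bond has changed. A word on terms: by bond order is meant the Wiberg bond order in the IAO basis, by charge the IAO charge, at B3LYP-D3(BJ)/def2-SVP on the data set's geometries. The calculation gives C3-C6 with a bond order of 0.37 at the transition state and C5-C9 with a bond order of 0.92. The new bond appears as C3-C5 with a bond order of 0.60, and the ring bond that remains as C9-C6 with a bond order of 1.32. In shares of change: C3-C6 has made 63% of its change in bond order, and C5-C9 has made 14% of its change in bond order. For the forming bond, C3-C5 has made 63% of its change in bond order. Over the set, on average the three forming and breaking bonds stand at 47% of their change in bond order.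

Now the energies. The convention: energies are given in electronic energy at B3LYP-D3/TZVP in the gas phase, unless something else is named, and a barrier is counted from the reactant as the data set optimised it on its own. The RGD1 data set reports no path followed from this saddle point at a DFT level; it assigned the saddle point to this reaction with a trained classifier; the energies, at B3LYP-D3/TZVP, are the set's own, and the bond orders and charges are ours, at B3LYP-D3(BJ)/def2-SVP on the set's geometries. The data set lists this step in the opposite direction: the side told here as the reactant is the one that it lists as the product, and the barrier told here is counted from the data set's own energies of the saddle point and of that side. The calculation gives a barrier in electronic energy at B3LYP-D3/TZVP in the gas phase (above the reactant as the data set optimised it on its own) that comes to 67.7 kcal/mol. For the two sides it gives a reaction energy in electronic energy at B3LYP-D3/TZVP in the gas phase (between the molecules of the two sides, each as the data set optimised it on its own) that comes to -4.6 kcal/mol. The way back has a 72.3 kcal/mol reverse barrier in electronic energy at B3LYP-D3/TZVP in the gas phase (above the product as the data set optimised it on its own).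

Item by item, then. On the ring bond: the blind forecast of 2.35 Å for C3-C6 at the transition state was 0.02 Å too short, which counts as a hit. On the bond to the formyl carbon: the forecast of 2.05 Å for C5-C9 was 0.56 Å too long. On the position of the saddle point: the blind forecast that the transition state would be central holds: the saddle point is central. On the barrier: the blind forecast of 44.0 kcal/mol for the barrier in electronic energy at B3LYP-D3/TZVP in the gas phase (above the reactant as the data set optimised it on its own) was 23.7 kcal/mol too low.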